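Let us put the reaction on the board: `[H]/N=[C:8](\[O:5]C)[C:2](C)(C)/[C:1](C)=N\[H]>>C[C:2](C)=[C:8]=N.[H]/N=[C:1](/C)[O:5]C`.

The forecaster thought at once of a single concerted fragmentation. We read the drawing alongside it. C2 carries two methyl groups and stands between C1 and C8. C8 carries the methoxy oxygen O5 and an imine nitrogen, and C1 carries a methyl group and an imine nitrogen. On the product side O5 sits on C1, while C2, C8 and the nitrogen make up the cumulated chain of the ketenimine. So C1-O5 forms, C8-O5 breaks, C2-C1 breaks, and C2-C8 rises to a double bond. The reacting atoms C1, C2, C8 and O5 make a ring of four atoms at the transition state.

The forecaster reasoned that O5 would swap from C8 to C1 as the central bond gave way. It reasoned that a four-membered cyclic transition state would be poor in overlap. The imine nitrogen on C8 might accept charge from the departing O5, and the imine nitrogen on C1 might polarise C1 for the incoming oxygen. The forecaster argued that breaking a carbon-carbon single bond and a carbon-oxygen bond in one motion would be costly even so. The forecaster assumed that bond breaking would run ahead of bond making in a fragmentation like this. It concluded that the forming C1-O5 bond would be the longer of the two carbon-oxygen contacts at the transition state. The forecaster judged that the transition state would be central.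

Now we go to the calculation, and we begin with the oxygen's new partner. For this bond the calculation has a C1-O5 distance of 1.37 Å at the product end of the path, and the optimised transition state has a C1-O5 distance of 1.66 Å at the transition state. The forecast of 2.05 Å for C1-O5 came out 0.39 Å too long.

Next comes the oxygen's old partner. Here we have a C8-O5 distance of 1.37 Å at the reactant end of the path, and then a C8-O5 distance of 2.04 Å at the transition state. The forecast of 1.90 Å for C8-O5 came out 0.14 Å too short, which counts as a hit. But the guess that C1-O5 would be the longer of the two carbon-oxygen contacts does not hold: it is the shorter.

For the central carbon-carbon bond the board gets a C2-C1 distance of 1.55 Å at the reactant end of the path and a C2-C1 distance of 1.83 Å at the transition state.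

By bond order is meant the Wiberg bond order in the IAO basis, by charge the IAO charge. The three ring bonds that form or break carry C1-O5 with a bond order of 0.58 at the transition state, C2-C1 with a bond order of 0.58 and C8-O5 with a bond order of 0.25. The remaining link of the ring has C2-C8 with a bond order of 1.20.

How far has each bond come? C1-O5 has made 56% of its change in bond order, and C2-C1 has made 39% of its change in bond order. C8-O5 has made 76% of its change in bond order. On average the three forming and breaking bonds stand at 57% of their change in bond order. The calculation assigns a synchronicity of 0.84 at the transition state. The blind forecast that the transition state would be central holds: the saddle point is central.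

We turn to the two atoms that meet. The migrating oxygen carries -0.35 e on O5 at the reactant end of the path and -0.46 e on O5 at the transition state. The carbon that receives it carries 0.19 e on C1 at the reactant end of the path and 0.31 e on C1 at the transition state.

Last comes the height of the climb, and we fix our terms for it: the level is B3LYP-D3(BJ)/def2-SVP in the gas phase and the energies are given in electronic energy, unless something else is named; a barrier is counted from the minimum at the reactant end of the path. The two ends of the step are separated by a 17.6 kcal/mol reaction energy in electronic energy between the minima at the two ends of the path at B3LYP-D3(BJ)/def2-SVP in the gas phase. The calculation gives a 75.0 kcal/mol barrier in electronic energy above the minimum at the reactant end of the path at B3LYP-D3(BJ)/def2-SVP in the gas phase. The blind forecast of 48.0 kcal/mol for the barrier in electronic energy above the minimum at the reactant end of the path at B3LYP-D3(BJ)/def2-SVP in the gas phase came out 27.0 kcal/mol too low.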